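In `CS(=O)(=O)[N:9]=[N+:7]=[N-:2].Brc1ccc(C[C:5]#[CH:8])cc1>>CS(=O)(=O)[n:9]1[n:7][n:2][c:5](Cc2ccc(Br)cc2)[cH:8]1`, the bonds that have to be made are N9-C8 and N2-C5, and the multiple bonding that has to be given up lies in the carbon-carbon triple bond and in the azide chain. As drawn, from left to right, this step is a 1,3-dipolar cycloaddition of an azide to an alkyne. The left side holds two molecules. One is methanesulfonyl azide: a sulfur atom carries a methyl group and two oxygen atoms and is bonded to N9, the start of the linear chain of N9, N7 and N2, in which N7 bears a formal positive charge and N2 a formal negative charge. The other is a terminal alkyne: C8 bears a hydrogen atom, and C5 bears a methylene group that links it to a benzene ring with bromine in the para position. The right side holds one molecule, a triazole, whose five-membered ring of three nitrogen atoms and two carbon atoms runs N9, N7, N2, C5, C8 and closes back on N9. N9-C8 forms between the sulfonyl-bearing end of the azide chain and the hydrogen-bearing end of the alkyne. N2-C5 forms between the negatively charged end of the chain and the carbon that carries the methylene group. C8, with its hydrogen atom, stands between the two substituted ring atoms, N9 and C5. The triple bond is gone, and C5 and C8 are neighbours in the ring. The formal charges on N7 and N2 are gone as well. Only the level of the energy changes: the geometries are those of B3LYP-D3(BJ)/def2-SVP; a reaction energy is the difference between the separate, relaxed molecules of the two sides; the comparison is of electronic energies in the gas phase. For this step the calculation gives a reaction energy of -62.9 kcal/mol at M06-2X/def2-TZVP and of -66.9 kcal/mol at ωB97M-V/def2-TZVP: the reaction energy shifts by -4.0 kcal/mol. Within the class, over 427 counted steps, the median shift is -3.5 kcal/mol, with eight of ten between -4.5 kcal/mol and -3.1 kcal/mol; this step is among those counted and lies inside that span. As to a further step of the class, take 3.5 kcal/mol off its reaction energy at M06-2X/def2-TZVP to estimate the one at ωB97M-V/def2-TZVP, with a margin of 1.0 kcal/mol, that span's farthest reach from its median; the margin is on the shift between the two levels alone, not on how accurate either level is. This step by the rule: -62.9 kcal/mol less 3.5 kcal/mol comes to -66.4 kcal/mol, against -66.9 kcal/mol at ωB97M-V/def2-TZVP, a gap of 0.5 kcal/mol, inside the margin.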